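`Fc1ccccc1-[c:4]1ccc[c:5]([O:2][CH2:10][CH:1]=[CH2:9])[cH:7]1`

Notes to self on this allyl ether shift. C5 of the central benzene ring carries the ether oxygen O2, and O2 carries an allyl chain: the methylene C10, then the middle carbon C1, then the terminal methylene C9. C7 is the ring carbon next to C5 and has one hydrogen. On its other side sits C4, which bears a second benzene ring with a fluorine next to the point of attachment. So the target of the chain end C9 is C7, and the aryl group stands on the very next ring atom.

The reaction as drawn is `Fc1ccccc1-[c:4]1ccc[c:5]([O:2][CH2:10][CH:1]=[CH2:9])[cH:7]1>>Fc1ccccc1[C:4]1=CC=C[C:5](=[O:2])[C@H:7]1[CH2:9][CH:1]=[CH2:10]`. C7-C9 forms and O2-C10 breaks. The chain leaves the oxygen and ends up on C7, attached through C9, with C10 as the new terminal methylene. C5-O2 rises to a double bond, C10-C1 rises to a double bond, and C1-C9 drops to a single bond. C7-C5 and C4-C7 each drop to a single bond. The product `[CH2:10]=[CH:1][CH2:9][C@@H:7]1[C:5](=[O:2])C=CC=[C:4]1c1ccccc1F` is a cyclohexadienone with its carbonyl at C5. In the boat transition state, six of the seven labelled atoms form a ring, and C4 stands outside it.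

The forecaster reasoned that the barrier would be raised by the stabilisation the benzene ring would have to surrender on the way to the dienone. The boat was expected to add to the cost, and the aryl group on C4 should add a further penalty near C7. The forecaster reasoned that oxygen could carry the developing negative character while C7 would resist pyramidalising until late, so O2-C10 should run ahead of C7-C9. The forecaster judged that the transition state should be late because so much reorganisation would be needed, and it expected one smooth stage with no intermediate.

Now the path itself. The level is B3LYP-D3(BJ)/def2-SVP in the gas phase and the energies are given in electronic energy, unless something else is named; a barrier is counted from the minimum at the reactant end of the path. Bond orders are Wiberg bond orders in the IAO basis.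

The two bonds to watch are C7-C9, the one that has to form, and O2-C10, the one that has to break. 26% into the stretch of the path in which the bonds change, the electronic energy at B3LYP-D3(BJ)/def2-SVP in the gas phase stands at 29.3 kcal/mol above the minimum at the reactant end of the path; C7-C9 is 2.53 Å long (bond order 0.10), O2-C10 is 1.85 Å long (0.61). Next come the same two bonds at the summit of the climb. 55% into that stretch the energy stands at 36.2 kcal/mol; C7-C9 is 2.27 Å long (bond order 0.34), O2-C10 is 2.19 Å long (0.26).

How high is that summit? The climb to the transition state comes out as a 36.2 kcal/mol barrier in electronic energy above the minimum at the reactant end of the path at B3LYP-D3(BJ)/def2-SVP in the gas phase. Beside it stands a 43.4 kcal/mol barrier in electronic energy above the minimum at the reactant end of the path at ωB97M-V/def2-TZVP//B3LYP-D3(BJ)/def2-SVP in the gas phase. On the height of the barrier, the blind forecast of 37.0 kcal/mol for the barrier in electronic energy above the minimum at the reactant end of the path at B3LYP-D3(BJ)/def2-SVP in the gas phase came out 0.8 kcal/mol too high, which counts as a hit.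

Where on the path does the transition state lie? The blind forecast that the transition state would be late does not hold: judged by how far the bond changes have come, the transition state is central.

Do the two bonds change together or one after the other? O2-C10 reaches half of its change at 37% of the stretch of the path in which the bonds change, and C7-C9 reaches half of its change at 65% of that stretch. Concerning their sequence, the blind forecast that O2-C10 would change before C7-C9 along the path holds: along the path C7-C9 lags behind O2-C10.

And at the product end of that stretch? 100% into the stretch of the path in which the bonds change, the electronic energy at B3LYP-D3(BJ)/def2-SVP in the gas phase stands at 21.8 kcal/mol above the minimum at the reactant end of the path; C7-C9 is 1.67 Å long (bond order 0.87), O2-C10 is 2.56 Å long (0.02).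

For the overall course, the blind forecast that the path would run in one stage holds: the path runs in one stage.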